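`C/[C:8](C[CH:7](N)[CH:6]=O)=[CH:1]\N`

At the saddle point the reacting atoms C1, C8, C7 and C6 form a ring of four atoms, and every bond that changes lies in this ring. The reactant `C/[C:8](C[CH:7](N)[CH:6]=O)=[CH:1]\N` is an open chain. C8 carries a methyl group and is joined to C1 by a double bond; C1 bears an amino group. A methylene group links C8 to C7, and C7 holds a second amino group and the formyl carbon C6. The product is `C[C:8]1([CH:1](N)[CH:6]=O)C[CH:7]1N`. Reading one structure against the other shows what has to happen. C7-C8 forms, so a three-membered ring closes from C8, the methylene carbon and C7. C7-C6 breaks, which releases the formyl group from C7. C6-C1 forms, and the formyl group is then attached to the carbon that was the outer end of the alkene. C8-C1 drops to a single bond. The formyl group thus passes from C7 to C1 while C7 takes up the bond to C8, all in the same step.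

The saddle point and the minima on both sides of it were optimised at B3LYP-D3(BJ)/def2-SVP in the gas phase; each of the other levels is a single point on these geometries. Two questions are open. How high is the barrier of such a step? By how much does the number differ from level to level? A convention comes before any energy: unless something else is named, an energy here is an electronic energy at B3LYP-D3(BJ)/def2-SVP in the gas phase, and a barrier is counted from the minimum at the reactant end of the path.

The shifts are taken before the barriers themselves. The level nearest in name to that of the geometries is the one that leaves out the dispersion term, and at B3LYP-D3(BJ)/def2-SVP, in electronic energy, the D3(BJ) dispersion term moves the barrier, counted from the minimum at the reactant end of the path, by 0.9 kcal/mol, which counts as about the same. The next level has another name for both method and basis set: going from B3LYP-D3(BJ)/def2-SVP to M06-2X/def2-TZVP//B3LYP-D3(BJ)/def2-SVP, in electronic energy in the gas phase, raises the barrier, counted from the minimum at the reactant end of the path, by 3.1 kcal/mol. For the remaining level, going from B3LYP-D3(BJ)/def2-SVP to ωB97M-V/def2-TZVP//B3LYP-D3(BJ)/def2-SVP, in electronic energy in the gas phase, raises the barrier, counted from the minimum at the reactant end of the path, by 2.3 kcal/mol.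

The barriers come in the same order of levels. The starting value, at the level of the geometries, is a barrier in electronic energy above the minimum at the reactant end of the path at B3LYP-D3(BJ)/def2-SVP in the gas phase that comes to 68.5 kcal/mol. With the dispersion term left out, the calculation gives a barrier in electronic energy above the minimum at the reactant end of the path at B3LYP/def2-SVP//B3LYP-D3(BJ)/def2-SVP in the gas phase that comes to 69.4 kcal/mol. The single points at the next level yield a barrier in electronic energy above the minimum at the reactant end of the path at M06-2X/def2-TZVP//B3LYP-D3(BJ)/def2-SVP in the gas phase that comes to 71.5 kcal/mol. The series closes with a barrier in electronic energy above the minimum at the reactant end of the path at ωB97M-V/def2-TZVP//B3LYP-D3(BJ)/def2-SVP in the gas phase that comes to 70.7 kcal/mol.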